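Look first at what sits on the reacting atoms in `C/[CH:7]=[CH:6]/[CH:5]=[CH2:9].Fc1ccc(C[CH:8]=[O:4])cc1>>C[C@H:7]1[CH:6]=[CH:5][CH2:9][O:4][C@H:8]1Cc1ccc(F)cc1`. C7 and C9 are the two ends of the diene, and C6 and C5 are its inner carbons. C7 carries a methyl group, while C9 is a bare methylene end. On the other partner, C8 is the aldehyde carbon, with one hydrogen and a fluorobenzyl group on it, and O4 is the carbonyl oxygen. Joining the two partners closes a six-membered ring that holds one oxygen, with the methyl group and the fluorobenzyl group on neighbouring ring carbons. C7-C8 forms and C9-O4 forms. C8-O4 drops to a single bond, C7-C6 and C5-C9 drop to single bonds, and C6-C5 rises to a double bond.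

The step drawn here, read from left to right, is a hetero-Diels-Alder reaction of a diene with a heterodienophile.

How hard should this be? The forecaster reasoned that this aldehyde would get no help from a Lewis acid or a strong acceptor group. The forecaster argued that the strong carbon-oxygen pi bond and a wide frontier orbital gap would keep the barrier up. On the energy released, the forecaster reasoned that two pi bonds would be traded for two sigma bonds as the ring closed. It expected the lost carbonyl pi bond to give back less energy than an all-carbon version of the reaction would, and it still expected a clearly downhill step.

Here the level is ωB97M-V/def2-TZVP//B3LYP-D3(BJ)/def2-SVP in the gas phase, energies are told in electronic energy and a barrier is measured from the separated molecules, save where something else is named. At the transition state the reacting atoms form a ring of six atoms, in the endo arrangement. For this saddle point the calculation finds a barrier that comes to 24.7 kcal/mol above the separated molecules, in electronic energy at ωB97M-V/def2-TZVP//B3LYP-D3(BJ)/def2-SVP in the gas phase. The blind forecast of 25.0 kcal/mol for the barrier in electronic energy above the separated molecules at ωB97M-V/def2-TZVP//B3LYP-D3(BJ)/def2-SVP in the gas phase came out 0.3 kcal/mol too high, which counts as a hit.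

A chemist planning a reaction will ask which of several barrier figures to quote, so it pays to walk through them in turn. Zero-point energy comes in with a barrier that comes to 27.3 kcal/mol above the separated molecules, in electronic energy with zero-point energy at ωB97M-V/def2-TZVP//B3LYP-D3(BJ)/def2-SVP in the gas phase. The enthalpy figure is a barrier that comes to 26.0 kcal/mol above the separated molecules, in enthalpy at ωB97M-V/def2-TZVP//B3LYP-D3(BJ)/def2-SVP in the gas phase.

The activation figure that governs how fast a step runs is the height of the saddle point with the effects of temperature counted in. The harmonic treatment yields a barrier that comes to 41.9 kcal/mol above the separated molecules, in free energy (harmonic, 1 atm) at ωB97M-V/def2-TZVP//B3LYP-D3(BJ)/def2-SVP in the gas phase. A second treatment of the low modes yields a barrier that comes to 42.1 kcal/mol above the separated molecules, in free energy (low modes after Grimme, 1 atm) at ωB97M-V/def2-TZVP//B3LYP-D3(BJ)/def2-SVP in the gas phase. The standard state comes last: the harmonic treatment yields a barrier that comes to 40.0 kcal/mol above the separated molecules, in free energy (harmonic, 1 M) at ωB97M-V/def2-TZVP//B3LYP-D3(BJ)/def2-SVP in the gas phase, and the low-mode treatment yields a barrier that comes to 40.2 kcal/mol above the separated molecules, in free energy (low modes after Grimme, 1 M) at ωB97M-V/def2-TZVP//B3LYP-D3(BJ)/def2-SVP in the gas phase.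

Now to where the step leads. The step ends with a reaction energy of -17.8 kcal/mol between the minima at the two ends of the path, in electronic energy at ωB97M-V/def2-TZVP//B3LYP-D3(BJ)/def2-SVP in the gas phase. The same path has a reaction energy of -15.8 kcal/mol between the minima at the two ends of the path, in electronic energy at B3LYP-D3(BJ)/def2-SVP in the gas phase. The two sides show a reaction energy of -26.6 kcal/mol between the separate, relaxed molecules of the two sides, in electronic energy at ωB97M-V/def2-TZVP//B3LYP-D3(BJ)/def2-SVP in the gas phase. The blind forecast of -17.0 kcal/mol for the reaction energy in electronic energy between the separate, relaxed molecules of the two sides at ωB97M-V/def2-TZVP//B3LYP-D3(BJ)/def2-SVP in the gas phase came out 9.6 kcal/mol too high.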